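One group sits on the reacting carbons of `CC(=O)N/[C:7](=[CH:4]/[CH:9]=[CH2:2])[CH:5]=[CH2:3]>>CC(=O)N[C:7]1=[CH:5][CH2:3][CH2:2][CH:9]=[CH:4]1`: an acetamido group on C7. As drawn, from left to right, this step is a 6 pi electrocyclic ring closure.

What is the reactant? `[CH2:2]=[CH:9]/[CH:4]=[C:7](\[CH:5]=[CH2:3])NC(C)=O` is an open conjugated triene. Along its chain of six carbons the atoms run C3, C5, C7, C4, C9, C2. The double bonds lie at C5-C3, C4-C7 and C2-C9, and the single bonds C7-C5 and C9-C4 stand between them.

What does each carbon carry? C3 and C2 are the two chain ends, each a methylene carbon with two hydrogens. C5, C4 and C9 each bear one hydrogen. C7 bears no hydrogen; it holds the nitrogen of the acetamido group, and that nitrogen carries one hydrogen and an acetyl group. As drawn, C5 and C9 stand cis across the double bond C4-C7, and the nitrogen stands trans to C9.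

Which bonds change? The two chain ends are joined: C2-C3 forms, a new carbon-carbon single bond. C2-C9 drops to a single bond, and so do C4-C7 and C5-C3. C9-C4 rises to a double bond, and so does C7-C5. No bond breaks. No hydrogen changes its carbon, and the acetamido group stays on C7 with its own bonds as drawn.

What is new in the product? `CC(=O)N[C:7]1=[CH:5][CH2:3][CH2:2][CH:9]=[CH:4]1` is a cyclohexadiene with a six-membered ring of carbons, closed by the new bond. C2 and C3 are now neighbouring methylene carbons of that ring, and C7 bears the acetamido group on a ring double bond, the one to C5.

B3LYP-D3(BJ)/def2-SVP for energies, geometries and harmonic frequencies alike, an ideal gas at 298.15 K and 1 atm; in this class one molecule passes through the saddle point, and barriers count from the reactant at its lowest located minimum. Added here are the changes in zero-point energy and thermal enthalpy and the entropy term, which is minus the temperature times the change in entropy. 27.9 kcal/mol in electronic energy, 27.4 kcal/mol in free energy: a correction of -0.5 kcal/mol. 173 reactions counted for the class: a median correction of +0.8 kcal/mol, four in five between 0.0 kcal/mol and +1.3 kcal/mol; here it lies under that range. Among these reactions a correction of +0.8 kcal/mol brought the electronic barrier to the one in free energy, within a margin of 0.8 kcal/mol, in at least four cases in five. Here: 27.9 kcal/mol plus 0.8 kcal/mol makes 28.7 kcal/mol, against 27.4 kcal/mol computed: 1.3 kcal/mol apart, outside the margin.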